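`c1ccc([N+:6](=[CH2:1])[O-:5])cc1.C[C:9]#[C:7]Br>>C[C:9]1=[C:7](Br)[CH2:1][N:6](c2ccccc2)[O:5]1`

`CC[N+:6](=[CH2:1])[O-:5].C[C:9]#[C:7]Br>>CC[N:6]1[CH2:1][C:7](Br)=[C:9](C)[O:5]1`

The pair shown is made of two reactions of a single class: from left to right as drawn, a 1,3-dipolar cycloaddition of a nitrone to an alkyne each time.

The single change between the two reactions is one group: phenyl in the phenyl member, ethyl in the ethyl member. The left-hand side of each reaction holds two molecules. One is a nitrone, in which the methylene carbon C1 is double-bonded to N6, N6 carries a formal positive charge, and O5, bonded to N6, carries a formal negative charge. The other is the alkyne common to both members, with a triple bond between C7 and C9, bromine on C7 and a methyl group on C9. The right-hand side of each reaction holds one neutral molecule, built on a ring of five atoms that runs N6, C1, C7, C9, O5. Two bonds stand there that the left-hand side lacks, each joining the two starting molecules: C1-C7 forms and O5-C9 forms. C1-N6 drops to a single bond, and C7-C9, triple on the left, is a double bond on the right. The formal charges on N6 and O5 are gone. On both sides of each reaction the varied group is bonded directly to N6, one of the atoms whose bonds change: through a ring carbon in the phenyl member, through a methylene carbon in the ethyl member.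

The reaction energies compared are electronic ones, from the single level B3LYP-D3(BJ)/def2-SVP; one definition serves both members: right-hand side less left-hand side, taken between the separate, relaxed molecules of the two sides; in the solvent model no structure is relaxed again: reactants and products stand as optimised in the gas phase; lower means more negative or less positive, and a lower member is named only where the two differ by more than 1.0 kcal/mol. The phenyl member has a reaction energy of -59.1 kcal/mol in the gas phase, the ethyl member one of -55.0 kcal/mol; the two differ by 4.1 kcal/mol, with the phenyl member the lower. The phenyl member's reaction energy in a conductor-like polarizable continuum model of toluene amounts to -56.8 kcal/mol, the ethyl member's to -52.6 kcal/mol: the phenyl member is lower in reaction energy by 4.2 kcal/mol. On paper, the ethyl member's reaction forwards and the phenyl member's backwards add up to an exchange, whose energy is the ethyl member's reaction energy less the phenyl member's. Between the gas phase and the conductor-like model of toluene the shifts in reaction energy are +2.3 kcal/mol for the phenyl member, +2.4 kcal/mol for the ethyl member; the difference was +4.1 kcal/mol and becomes +4.2 kcal/mol: a change of 0.1 kcal/mol. In this class, where 301 pairs of 307 reactions are counted, the median sizes are 2.9 kcal/mol for the shift of a reaction energy and 0.2 kcal/mol for the change of a difference; in eight pairs out of ten the change stays at 0.5 kcal/mol or less; of 193 pairs with a lower member in the gas phase, that member is still the lower in the conductor-like model of toluene in 183, the other one in none, and the call is too close in 10; this pair is part of that count. On a further pair from this class, take the difference as it stands in the gas phase and use that value in the conductor-like model of toluene: eight pairs out of ten stay within 0.5 kcal/mol; the ranking is kept in 183 of 193 ranked pairs; one reaction energy alone shifts by 2.9 kcal/mol in the median, at least double the 0.2 kcal/mol of a difference; what is measured is the change of medium, not the error of the continuum model. For this pair the rule is off by 0.1 kcal/mol, a miss within the 0.5 kcal/mol that covers eight pairs in ten; the phenyl member stays the lower member, in the gas phase and in the conductor-like model of toluene.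

How often such an estimate holds was counted on some computed cases of the class; for further cases it may hold less often.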